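`C[C:7](C)=[C:4](C)C[C:1](=O)[OH:5]`

Read the acid as drawn, `C[C:7](C)=[C:4](C)[CH2:6][C:1](=O)O`. The double bond C4-C7 carries four carbon groups: two methyl groups on C7, and on C4 one methyl group and the methylene C6. C6 in turn holds the carboxyl carbon C1, which bears the carbonyl oxygen and the hydroxyl oxygen O5. The carboxyl group therefore sits one carbon away from the alkene, and three ways of folding it onto the double bond are told here.

In channel 3, `C[C:7](C)=[C:4](C)[CH2:6][C:1](=O)O>>C[C:7]1(C)[C@:4](C)([C:1](=O)O)[CH2:6]1`, the new bonds are C6-C7 and C1-C4, while C6-C1 breaks. The whole carboxyl group is on C4 in the product, and a three-membered carbon ring has closed. In channel 2, `C[C:7](C)=[C:4](C)C[C:1](=O)[OH:5]>>C[C:7]1(C)[C:1](=O)C[C:4]1(C)[OH:5]`, C1-C7 forms and C4-O5 forms, while C1-O5 breaks. The product is a four-membered ring ketone with the hydroxyl group on C4. In channel 1, `C[C:7](C)=[C:4](C)C[C:1](=O)[OH:5]>>C[C:7](C)([OH:5])[C:4]1(C)C[C:1]1=O`, C1-C4 forms and C7-O5 forms, and again C1-O5 breaks. Here the product is a three-membered ring ketone, with the hydroxyl group on the carbon outside the ring. In each channel C4-C7 drops to a single bond, and the reacting atoms at each transition state form a ring of four atoms.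

The forecaster reasoned that the size of the closing ring and the amount of bonding to be rearranged would govern the barriers. It reasoned that a four-membered ketone ring should be less costly to build than a three-membered one, and it expected channel 2 to have the smallest barrier. The forecaster thought that closing a three-membered ring around a carbonyl carbon would compress the angles badly, and that the hydroxyl group would have a more distant carbon to reach. Channel 1 should therefore come next. The forecaster argued that cutting a saturated carbon-carbon bond with no lone pair to help would be the most costly change, so channel 3 was expected to have the largest barrier.

For the energies, the level is B3LYP-D3/TZVP in the gas phase and the energies are given in electronic energy, unless something else is named; a barrier is counted from the reactant as the data set optimised it on its own. The energies are the RGD1 data set's own, at B3LYP-D3/TZVP; the set assigned each saddle point to its reaction with a trained classifier and reports no path followed from any of them at a DFT level; bond orders and charges are ours, at B3LYP-D3(BJ)/def2-SVP on the data set's geometries. On the ranking of the three: the blind forecast that the barriers would rise in the order channel 2, channel 1 and channel 3 does not hold: in rising order of the barrier in electronic energy at B3LYP-D3/TZVP in the gas phase (above the reactant as the data set optimised it on its own): channel 1, 79.9 kcal/mol; channel 3, 84.6 kcal/mol; channel 2, 89.5 kcal/mol.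

For two of these channels, the barrier in electronic energy at B3LYP-D3/TZVP in the gas phase (above the reactant as the data set optimised it on its own) of channel 3 lies 4.7 kcal/mol above that of channel 1. No winner is named among these channels: the data set holds further channels from this reactant that are not told here.

Does the reaction energy go along with the barrier here? Among the three channels, in two of the three pairs that differ in both, the lower barrier in electronic energy at B3LYP-D3/TZVP in the gas phase goes with the higher reaction energy, in the other one with the lower: the two do not go one way together. Now the three saddle points themselves.

For what comes next, charges are IAO charges and bond orders are Wiberg bond orders in the IAO basis, at B3LYP-D3(BJ)/def2-SVP on the data set's geometries. On where they lie, the transition state is central in all three channels. The shares of bond change can be set side by side, in rising order of the mean share of their change in bond order that the forming and breaking bonds have made at the transition state: channel 3, 44%; channel 2, 51%, and channel 1, 54%, about the same. How evenly the bonds change is a separate question, and the channels stand in rising order of the synchronicity at the transition state: channel 3, 0.62; channel 2, 0.82; channel 1, 0.88.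

Within channel 3, at the transition state of channel 3, C6-C7 is less advanced than C1-C4, and at the transition state of channel 3, C6-C1 is less advanced than C6-C7. For the four-membered ketone ring, at the transition state of channel 2, C1-C7 is further along than C4-O5, and at the transition state of channel 2, C1-C7 is further along than C1-O5. In the third case, at the transition state of channel 1, C7-O5 is less advanced than C1-C4, and C1-O5 and C7-O5 are about equally far along at the transition state of channel 1.

The charges show how the hydroxyl oxygen and its new carbon partner look in the two ketone channels. The calculation finds a charge of -0.59 e on O5 at the transition state of channel 2 and a charge of 0.27 e on C4. Its counterpart has a charge of -0.55 e on O5 at the transition state of channel 1 and a charge of 0.25 e on C7.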